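Notes to self on this one, the groups on the reacting atoms before anything else, read straight off the drawing: `O=[C:1]1[CH2:8][CH:2]=[CH:5][C@@H:3](c2ccccc2Cl)[O:6]1>>O=[C:1]=[O:6].Clc1ccccc1/[CH:3]=[CH:5]\[CH:2]=[CH2:8]`. C3 bears one hydrogen and an ortho-chlorophenyl group, with the chlorine on the aryl carbon next to the one joined to C3. C3 is also the stereocentre of the reactant, bonded to the ring oxygen O6 and to the alkene carbon C5. C5 and C2 each bear one hydrogen and nothing else outside the ring. C8 is a methylene carbon with two hydrogens, sitting between C2 and the carbonyl carbon C1. C1 bears the carbonyl oxygen and no hydrogen, and O6 links it to C3. The reactant is a ring ester with six ring members, five carbons and one oxygen. As drawn, from left to right, this step is a retro-hetero-Diels-Alder loss of carbon dioxide from a 3,6-dihydro-2-pyranone to a diene.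

Now the bookkeeping, going left to right. Two bonds break: C8-C1 and C3-O6. These are the two ring bonds that tie the unit of C1, O6 and the carbonyl oxygen to the four-carbon chain running C8, C2, C5, C3. All the remaining changes are changes of bond order along links already drawn. C8-C2 rises to a double bond. C5-C3 rises to a double bond. C2-C5 drops to a single bond, so the one double bond in the middle of the chain gives way to two double bonds at its ends. O6-C1 rises to a double bond, so C1 ends up with double bonds to both oxygens, and that unit leaves as carbon dioxide. One molecule goes in and two come out.

On the diene side, C8 is now a terminal methylene with its two hydrogens, and C2 and C5 keep one hydrogen each. C3 keeps its hydrogen and its ortho-chlorophenyl group, so the aryl ring sits on one terminus of the diene. C3 is now an alkene carbon, and the stereocentre of the reactant is gone. The diene is drawn with the aryl group and C2 on the same side of C5-C3. The questions for the path: how far the two breaking bonds have come at the saddle point, and where this step stands among others of its class.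

How far a bond has come means the share that it has made of its change in Wiberg bond order between the path's two ends; energies are electronic, at B3LYP-D3(BJ)/def2-SVP, in the gas phase, counted from the minimum at the reactant end of the path. The step has a barrier of 41.1 kcal/mol and a reaction energy of -0.7 kcal/mol. At the saddle point C8-C1 measures 1.75 Å (bond order 0.64) and C3-O6 measures 2.25 Å (bond order 0.24). 54%: so far, on the mean, the two breaking bonds have come at the saddle point; over 409 steps of the class, computed alike, the median is 53%, and the middle eight tenths run from 50% to 56%: this step lies inside that span. Halved at the median of their reaction energies, -0.4 kcal/mol, these steps show a median of 53% at the saddle points of the half with the lower reaction energies and of 54% in the other half: within a point of each other: in this class the two halves do not part; this step is of the half with the lower reaction energies. Three classes, computed alike and ordered by their median reaction energies, each with that median and, behind it, the median of how far the bonds have come at its saddle points: a retro-Diels-Alder loss of dinitrogen from the bicyclic adduct of an azine and an alkene, 196 steps: -35.2 kcal/mol, 39%; a [2+2] cycloaddition of two ketenes to a 4-alkylidene beta-lactone (the diketene type), 251 steps: -30.8 kcal/mol, 33%; this step's class, 409 steps: -0.4 kcal/mol, 53%. Over the steps of this step's class the bond in C8-C1's place is the further along at the saddle point in 0 of every 100, the one in C3-O6's place in 100; in 0 the two are level or no call can be made; in this step C3-O6 is the further along. Within 3 points of the median of this step's class: there lie eight of ten or more of its steps, and so much a next step of the class has to allow for. With the geometries unchanged, a better level, ωB97M-V/def2-TZVP, gives this step a barrier of 48.7 kcal/mol.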